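Let us start with what sits on the board. On the left stands the dipole `C/[CH:7]=[N+:3](/C)[O-:8]`: C7 carries a methyl group and one hydrogen, N3 carries a second methyl group and the formal positive charge, and O8 carries the formal negative charge. On the right stands the alkene `C[C:4](C)=[CH:9]OC(F)(F)F`: C4 bears two methyl groups, and C9 bears one hydrogen and the trifluoromethoxy group. The two ends of the dipole are C7 and O8, and the two ends of the alkene are C4 and C9. We can see two ways of joining them.

In the first orientation, C7 bonds to C4 and O8 bonds to C9, as drawn here: `C/[CH:7]=[N+:3](/C)[O-:8].C[C:4](C)=[CH:9]OC(F)(F)F>>C[C@@H:7]1[N:3](C)[O:8][C@@H:9](OC(F)(F)F)[C:4]1(C)C`. We call this one the trifluoromethoxy-bearing carbon at oxygen. In the second, C7 bonds to C9 and O8 bonds to C4, as drawn here: `C/[CH:7]=[N+:3](/C)[O-:8].C[C:4](C)=[CH:9]OC(F)(F)F>>C[C@@H:7]1[N:3](C)[O:8][C:4](C)(C)[C@@H:9]1OC(F)(F)F`. We call that one the trifluoromethoxy-bearing carbon at carbon. In both orientations two bonds form, C7-N3 drops to a single bond, C4-C9 drops to a single bond, and a ring of five atoms closes. Each orientation then comes as an endo and an exo path, and we have four products on the board. The first orientation gives `C[C@@H]1N(C)O[C@@H](OC(F)(F)F)C1(C)C` by its endo path and `C[C@@H]1N(C)O[C@H](OC(F)(F)F)C1(C)C` by its exo path. The second gives `C[C@H]1[C@H](OC(F)(F)F)C(C)(C)ON1C` by its endo path and `C[C@H]1[C@@H](OC(F)(F)F)C(C)(C)ON1C` by its exo path.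

What might one say from these drawings alone? The forecaster reasoned that the trifluoromethyl group would pull electron density off its neighbouring oxygen. The forecaster judged that this oxygen would then steer O8 toward C9 only weakly. The forecaster reasoned that C7-C4 would build a quaternary carbon at the most demanding position. The forecaster thought that the slim oxygen end would tolerate the two methyl groups on C4 far better. The forecaster expected that both paths with the trifluoromethoxy-bearing carbon at carbon would lie below both paths with it at oxygen. Within each orientation the forecaster expected that the exo path would lie below the endo path. It reasoned, mistakenly, that the exo path would keep the trifluoromethoxy group away from the methyl groups of the dipole; that path keeps it away only from the methyl group on N3 and puts it cis to the one on C7.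

Before any energy, we fix the convention: energies are given in electronic energy at ωB97M-V/def2-TZVP//B3LYP-D3(BJ)/def2-SVP in the gas phase and a barrier is counted from the separated molecules, unless something else is named. The blind forecast that the barriers would rise in the order the exo trifluoromethoxy-bearing carbon at carbon path, the endo trifluoromethoxy-bearing carbon at carbon path, the exo trifluoromethoxy-bearing carbon at oxygen path and the endo trifluoromethoxy-bearing carbon at oxygen path does not hold: in rising order of the barrier in electronic energy above the separated molecules at ωB97M-V/def2-TZVP//B3LYP-D3(BJ)/def2-SVP in the gas phase: the endo trifluoromethoxy-bearing carbon at carbon path, 15.5 kcal/mol; the exo trifluoromethoxy-bearing carbon at carbon path, 17.7 kcal/mol; the exo trifluoromethoxy-bearing carbon at oxygen path, 20.1 kcal/mol; the endo trifluoromethoxy-bearing carbon at oxygen path, 21.5 kcal/mol.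

Now we go to the saddle points themselves. The charges are IAO charges and the bond orders are of Wiberg's kind, in the IAO basis, at B3LYP-D3(BJ)/def2-SVP. We begin with the pair that joins C7 to C4. One saddle point has C7-C4 at 2.23 Å and O8-C9 at 2.06 Å at the transition state of the endo trifluoromethoxy-bearing carbon at oxygen path. Its partner has C7-C4 at 2.17 Å and O8-C9 at 2.08 Å at the transition state of the exo trifluoromethoxy-bearing carbon at oxygen path. Then we take the pair that joins C7 to C9. Here one saddle point has C7-C9 at 2.22 Å and O8-C4 at 2.10 Å at the transition state of the exo trifluoromethoxy-bearing carbon at carbon path, and C7-C9 and O8-C4 are about equally far along at the transition state of the exo trifluoromethoxy-bearing carbon at carbon path. The remaining one has C7-C9 at 2.14 Å and O8-C4 at 2.14 Å at the transition state of the endo trifluoromethoxy-bearing carbon at carbon path. And where on the path do these four sit? The transition state is early in all four paths.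

Let us also look at the alkene carbons at the two endo saddle points. One of them has a charge of 0.09 e on C9 at the transition state of the endo trifluoromethoxy-bearing carbon at oxygen path and a charge of -0.05 e on C4. The other has a charge of 0.08 e on C4 at the transition state of the endo trifluoromethoxy-bearing carbon at carbon path and a charge of -0.03 e on C9.

Back to the energies, and to the two paths that join C7 to C9. The barrier in electronic energy above the separated molecules at ωB97M-V/def2-TZVP//B3LYP-D3(BJ)/def2-SVP in the gas phase of the exo trifluoromethoxy-bearing carbon at carbon path lies 2.2 kcal/mol above that of the endo trifluoromethoxy-bearing carbon at carbon path. The endo trifluoromethoxy-bearing carbon at carbon path is favoured over the exo trifluoromethoxy-bearing carbon at carbon path, of the paths computed. For this same pair the calculation also has a barrier on the endo trifluoromethoxy-bearing carbon at carbon path of 9.7 kcal/mol in electronic energy above the separated molecules at B3LYP-D3(BJ)/def2-SVP in the gas phase. Beside it stands a barrier on the exo trifluoromethoxy-bearing carbon at carbon path of 11.6 kcal/mol in electronic energy above the separated molecules at B3LYP-D3(BJ)/def2-SVP in the gas phase.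

Across the two orientations, we can set the endo paths side by side. The barrier in electronic energy above the separated molecules at ωB97M-V/def2-TZVP//B3LYP-D3(BJ)/def2-SVP in the gas phase of the endo trifluoromethoxy-bearing carbon at carbon path lies 6.0 kcal/mol below that of the endo trifluoromethoxy-bearing carbon at oxygen path. The remaining comparison on the board is with the exo path of the other orientation. The barrier in electronic energy above the separated molecules at ωB97M-V/def2-TZVP//B3LYP-D3(BJ)/def2-SVP in the gas phase of the endo trifluoromethoxy-bearing carbon at carbon path lies 4.6 kcal/mol below that of the exo trifluoromethoxy-bearing carbon at oxygen path. The whole series spans a range of 6.0 kcal/mol between the lowest and the highest value of the barrier in electronic energy above the separated molecules at ωB97M-V/def2-TZVP//B3LYP-D3(BJ)/def2-SVP in the gas phase in the series.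

Where do the four paths end? In rising order of the reaction energy in electronic energy between the separate, relaxed molecules of the two sides at ωB97M-V/def2-TZVP//B3LYP-D3(BJ)/def2-SVP in the gas phase: the endo trifluoromethoxy-bearing carbon at oxygen path, -37.5 kcal/mol; the exo trifluoromethoxy-bearing carbon at oxygen path, -36.2 kcal/mol, and the endo trifluoromethoxy-bearing carbon at carbon path, -36.1 kcal/mol, and the exo trifluoromethoxy-bearing carbon at carbon path, -35.3 kcal/mol, about the same.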